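Two molecules meet, and the first thing to know is how they can join. One is `FC(F)(F)c1cccc(/[CH:8]=[S+:3]/[O-:1])c1`: C8 carries a hydrogen and a benzene ring with its own trifluoromethyl group, C8 is double-bonded to S3, and S3 carries O1, with a positive formal charge on S3 and a negative one on O1. The other is `FC(F)(F)[C:6]#[CH:2]`, an alkyne in which C6 bears a trifluoromethyl group and C2 bears a hydrogen. C8 and O1 are the two ends of the three-atom unit, and each must bond to one carbon of the triple bond. The two alkyne carbons differ, and that difference is the whole fork.

On the substituted carbon at carbon path, drawn as `FC(F)(F)c1cccc(/[CH:8]=[S+:3]/[O-:1])c1.FC(F)(F)[C:6]#[CH:2]>>FC(F)(F)c1cccc([C@H:8]2[S:3][O:1][CH:2]=[C:6]2C(F)(F)F)c1`, the new bonds are C8-C6 and O1-C2. On the substituted carbon at oxygen path, drawn as `FC(F)(F)c1cccc(/[CH:8]=[S+:3]/[O-:1])c1.FC(F)(F)[C:6]#[CH:2]>>FC(F)(F)c1cccc([C@H:8]2[S:3][O:1][C:6](C(F)(F)F)=[CH:2]2)c1`, the new bonds are C8-C2 and O1-C6. Each product is a five-membered ring of C8, S3, O1, C2 and C6, and on both paths C8-S3 drops to a single bond and C2-C6 drops from a triple to a double bond. The products differ in one respect: the ring carbon with the trifluoromethyl group is bonded to C8 in one and to O1 in the other.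

What is open? How far have the new bonds come at each transition state, how high is each barrier, and does the calculation favour either path?

Take the geometry of the substituted carbon at carbon path. Its optimised saddle point has C8-C6 at 2.34 Å and O1-C2 at 2.03 Å at the transition state of the substituted carbon at carbon path, in a ring of five reacting atoms. A length alone gives no measure of progress, and for that the text turns to bond orders: the bond orders are of Wiberg's kind, in the IAO basis, at B3LYP-D3(BJ)/def2-SVP. C8-C6 has made 27% of its change in bond order at the transition state of the substituted carbon at carbon path, and O1-C2 has made 30% of its change in bond order. Does one of the pair run ahead? At the transition state of the substituted carbon at carbon path, O1-C2 and C8-C6 are about equally far along.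

The same questions go to the rival. Its saddle point has C8-C2 at 2.24 Å and O1-C6 at 2.10 Å at the transition state of the substituted carbon at oxygen path, again in a ring of five reacting atoms. C8-C2 has made 31% of its change in bond order, and O1-C6 has made 27% of its change in bond order. Where do these two saddle points stand along their paths? The transition state is early in both paths.

Heights come next, and a sceptic asks what they are counted from: barriers are counted from the separated molecules; unless something else is named they are given in electronic energy, in the gas phase, at ωB97M-V/def2-TZVP//B3LYP-D3(BJ)/def2-SVP. On the computed surface, going from the substituted carbon at carbon path to the substituted carbon at oxygen path raises the barrier in electronic energy above the separated molecules at ωB97M-V/def2-TZVP//B3LYP-D3(BJ)/def2-SVP in the gas phase by 2.7 kcal/mol, from 14.6 kcal/mol to 17.3 kcal/mol. For the verdict, the substituted carbon at carbon path is favoured over the substituted carbon at oxygen path, of the paths computed.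

Do the two products differ in energy as well? In the calculation, the reaction energy in electronic energy between the separate, relaxed molecules of the two sides at ωB97M-V/def2-TZVP//B3LYP-D3(BJ)/def2-SVP in the gas phase on the substituted carbon at oxygen path, -56.6 kcal/mol, is higher than that on the substituted carbon at carbon path, -60.0 kcal/mol.

One question remains: what do the same two saddle points give at the level of the geometries? Computed there, the barrier in electronic energy above the separated molecules at B3LYP-D3(BJ)/def2-SVP in the gas phase on the substituted carbon at oxygen path, 8.5 kcal/mol, is higher than that on the substituted carbon at carbon path, 4.5 kcal/mol.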